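Bonds to make and break in `C[C:1](O)=[O:3].C=[CH:4][CH:7](C)[OH:8]>>C[CH:7]=[O:8].C=[CH:4][C:1](C)(O)[OH:3]`: C4-C1 and H8-O3 form, C7-C4 and O8-H8 break. C7-O8 rises to a double bond and C1-O3 drops to a single bond. Reading the drawing: C1 is the carbonyl carbon of `C[C:1](=[O:3])O` and O3 its carbonyl oxygen. In `C=[CH:4][CH:7](C)[OH:8]`, C7 carries the hydroxyl group with O8 and H8, a methyl group and the vinyl group, which is attached through C4. So the vinyl group moves from C7 to C1, and H8 moves from O8 to O3. What stays behind on C7 is `C[CH:7]=[O:8]`; C1 ends up in `C=[CH:4][C:1](C)(O)[OH:3]` with two hydroxyl groups, its methyl group and the vinyl group. All of this is one step, and at the saddle point the reacting atoms form a ring of six atoms: C1, O3, H8, O8, C7 and C4.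

Note for later: the saddle point and the minima on both sides were optimised at B3LYP-D3(BJ)/def2-SVP, in gas phase. The other two levels, B3LYP/def2-SVP and M06-2X/def2-TZVP, are single points on those same structures. Open questions: how high does the saddle point stand above the separated molecules, and how far apart are the numbers from level to level? What does the dispersion term do to the barrier? What follows is electronic energy at B3LYP-D3(BJ)/def2-SVP in the gas phase wherever nothing else is named, with each barrier counted from the separated molecules.

Shifts come before barriers in these notes. The dispersion term is the thing to look at between the two levels with the same basis set. At B3LYP-D3(BJ)/def2-SVP, in electronic energy, the D3(BJ) dispersion term lowers the barrier, counted from the separated molecules, by 6.4 kcal/mol. Now the step to another functional and another basis set in one go. In electronic energy in the gas phase, the change from B3LYP-D3(BJ)/def2-SVP to M06-2X/def2-TZVP//B3LYP-D3(BJ)/def2-SVP raises the barrier, counted from the separated molecules, by 7.8 kcal/mol.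

Now the barriers themselves, in the same order of levels. Start with the level of the geometry. The saddle point carries a barrier in electronic energy above the separated molecules at B3LYP-D3(BJ)/def2-SVP in the gas phase that comes to 51.8 kcal/mol. Next to it stands a barrier in electronic energy above the separated molecules at B3LYP/def2-SVP//B3LYP-D3(BJ)/def2-SVP in the gas phase that comes to 58.2 kcal/mol. The third entry is a barrier in electronic energy above the separated molecules at M06-2X/def2-TZVP//B3LYP-D3(BJ)/def2-SVP in the gas phase that comes to 59.6 kcal/mol.

Last, the two sides of the reaction. What separates the products from the reactants once each molecule has relaxed on its own? Same order of levels again. Between the two sides lies a reaction energy in electronic energy between the separate, relaxed molecules of the two sides at B3LYP-D3(BJ)/def2-SVP in the gas phase that comes to 17.0 kcal/mol. Next to it stands a reaction energy in electronic energy between the separate, relaxed molecules of the two sides at B3LYP/def2-SVP//B3LYP-D3(BJ)/def2-SVP in the gas phase that comes to 17.5 kcal/mol. The third entry is a reaction energy in electronic energy between the separate, relaxed molecules of the two sides at M06-2X/def2-TZVP//B3LYP-D3(BJ)/def2-SVP in the gas phase that comes to 16.4 kcal/mol.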